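In the reactant, `C[SiH:5](C)[C:7](c1ccccc1)=[O:9]`, the silicon atom Si5 bears two methyl groups and one hydrogen, and its fourth bond runs to the carbonyl carbon C7. C7 also carries a phenyl ring and is drawn with a double bond to the oxygen O9, its terminal partner. The product side is `C[SiH:5](C)[O:9][C:7]c1ccccc1`, in which O9 stands between Si5 and C7 and the phenyl ring is bonded to C7. As drawn, from left to right, this step is a 1,2-shift of silicon from carbon to oxygen in an acylsilane. On the product side Si5-O9 is a new bond, and Si5-C7 is lost. C7-O9 drops to a single bond. O9 has one neighbour in the reactant and two in the product, silicon and carbon. C7 has three neighbours in the reactant, namely Si5, O9 and the attached ring carbon of the phenyl group; in the product it has two, O9 and that ring carbon. C7 of the product, with two bonds and no hydrogen as drawn, is a carbene carbon. Both sides are neutral as drawn and hold the same set of atoms. The geometries come from B3LYP-D3(BJ)/def2-SVP and stay the same at both levels; a reaction energy is the difference between the reactant and the product, each at its lowest located minimum; electronic energies in the gas phase are used throughout. For this step the calculation gives a reaction energy of 28.5 kcal/mol at B3LYP/def2-SVP and of 30.7 kcal/mol at B3LYP-D3(BJ)/def2-SVP, a shift of +2.2 kcal/mol. Within the class, over 105 counted steps, the median shift is +1.8 kcal/mol, with eight of ten between +0.9 kcal/mol and +2.8 kcal/mol; this step, one of those counted, lies inside that span. With a further step of this class in hand, its reaction energy at B3LYP/def2-SVP plus 1.8 kcal/mol stands for the one at B3LYP-D3(BJ)/def2-SVP, give or take 1.0 kcal/mol (how far that span reaches from its median); the margin is on the shift between the two levels alone, not on how accurate either level is. On this step: 28.5 kcal/mol plus 1.8 kcal/mol gives 30.3 kcal/mol; at B3LYP-D3(BJ)/def2-SVP the calculation gives 30.7 kcal/mol, a gap of 0.4 kcal/mol, inside the margin.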